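`C/[CH:3]=[CH:2]\[CH2:1][O:5]/[CH:7]=[CH:4]/Br`

Six atoms carry every change in this step, and at the saddle point they form a ring: C1, C2, C3, C4, C7 and O5. The optimised saddle point has this ring of six atoms in a boat shape. The whole step reads `C/[CH:3]=[CH:2]\[CH2:1][O:5]/[CH:7]=[CH:4]/Br>>C[C@H:3]([CH:2]=[CH2:1])[C@H:4](Br)[CH:7]=[O:5]`.

What does the reactant offer? In `C/[CH:3]=[CH:2]\[CH2:1][O:5]/[CH:7]=[CH:4]/Br` the oxygen O5 links two parts. One is the chain of C1, C2 and C3, in which C3 bears a methyl group. The other is the pair C7 and C4, in which C4 bears the bromine atom.

Which bonds must change on the way to `C[C@H:3]([CH:2]=[CH2:1])[C@H:4](Br)[CH:7]=[O:5]`? C4-C3 forms and O5-C1 breaks. C7-O5 rises to a double bond, and C1-C2 rises to a double bond. C4-C7 drops to a single bond, and C2-C3 drops to a single bond. The product is an aldehyde with a vinyl group on C3, and both C3 and C4 have become stereocentres.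

At which level were the structures found? The saddle point and the minima on both sides were optimised at B3LYP-D3(BJ)/def2-SVP, and every other level enters as a single point on those structures. How high is the barrier at each level, and by how much does the number differ between them?

A convention comes ahead of any energy: what follows is electronic energy at B3LYP-D3(BJ)/def2-SVP in the gas phase wherever nothing else is named, with each barrier counted from the reactant at its lowest located minimum.

What does the change to the other level with the same basis set do? In the calculation, set against B3LYP-D3(BJ)/def2-SVP, PBE0-D3(BJ)/def2-SVP//B3LYP-D3(BJ)/def2-SVP raises the barrier, counted from the reactant at its lowest located minimum, by 3.9 kcal/mol, both in electronic energy in the gas phase.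

And the change to the level with the other basis set? Here, set against B3LYP-D3(BJ)/def2-SVP, M06-2X/def2-TZVP//B3LYP-D3(BJ)/def2-SVP raises the barrier, counted from the reactant at its lowest located minimum, by 8.1 kcal/mol, both in electronic energy in the gas phase.

What are the barriers themselves? At the geometry's own level the saddle point stands for a 29.3 kcal/mol barrier in electronic energy above the reactant at its lowest located minimum at B3LYP-D3(BJ)/def2-SVP in the gas phase. The second level yields a 33.2 kcal/mol barrier in electronic energy above the reactant at its lowest located minimum at PBE0-D3(BJ)/def2-SVP//B3LYP-D3(BJ)/def2-SVP in the gas phase. The third level yields a 37.4 kcal/mol barrier in electronic energy above the reactant at its lowest located minimum at M06-2X/def2-TZVP//B3LYP-D3(BJ)/def2-SVP in the gas phase.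

What does the step give back once the aldehyde is reached? The computed answer at the geometry's own level is a reaction energy of -17.9 kcal/mol in electronic energy between the separate, relaxed molecules of the two sides at B3LYP-D3(BJ)/def2-SVP in the gas phase. Next stands a reaction energy of -18.3 kcal/mol in electronic energy between the separate, relaxed molecules of the two sides at PBE0-D3(BJ)/def2-SVP//B3LYP-D3(BJ)/def2-SVP in the gas phase. The remaining level has a reaction energy of -16.4 kcal/mol in electronic energy between the separate, relaxed molecules of the two sides at M06-2X/def2-TZVP//B3LYP-D3(BJ)/def2-SVP in the gas phase.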